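How high is the barrier of the step below, and what does that number become as the kind of energy changes?

In `C/[CH:2]=[CH:9]\[CH2:8][O:5]/[CH:3]=[CH:7]/c1ccc([N+](=O)[O-])cc1>>C[C@H:2]([CH:9]=[CH2:8])[C@@H:7](c1ccc([N+](=O)[O-])cc1)[CH:3]=[O:5]` a para-nitrophenyl group sits on C7, a methyl group sits on C2, and the ether oxygen O5 links C3 to C8. The double bond between C2 and C9 is drawn cis. C7-C2 forms and O5-C8 breaks. C3-O5 rises to a double bond and C8-C9 rises to a double bond, while C7-C3 drops to a single bond and C9-C2 drops to a single bond. The transition state has its six reacting atoms in a chair ring.

The step drawn here, read from left to right, is a Claisen-type [3,3]-sigmatropic rearrangement of an allyl vinyl or allyl aryl ether, sulfide or amine.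

The forecaster reasoned that the aryl ring on C7 would lose part of its conjugation with the enol ether double bond as C7 turns tetrahedral. It expected the same ring to delocalize the partial charge developing at C7, which would on balance lower the barrier against an unsubstituted vinyl ether. The forecaster expected the methyl group on the cis double bond to sit pseudoaxial in the chair and to push the barrier back up. It also expected the lowest reactant conformer to have to fold into the compact chair. The forecaster concluded that the barrier should come out somewhat below that of the parent system. The forecaster argued that trading a carbon-carbon pi bond and an ether carbon-oxygen single bond for a carbonyl pi bond and a new carbon-carbon single bond should release energy. It expected the lost aryl conjugation and the less substituted alkene to trim that driving force, leaving a moderately exothermic step.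

Unless the sentence names something else, read every energy as electronic energy at ωB97M-V/def2-TZVP on geometries from B3LYP-D3(BJ)/def2-SVP in the gas phase and every barrier as measured from the reactant at its lowest located minimum.

Counted in bare electronic energy, the calculation arrives at a barrier of 31.4 kcal/mol in electronic energy above the reactant at its lowest located minimum at ωB97M-V/def2-TZVP//B3LYP-D3(BJ)/def2-SVP in the gas phase. On the height of this climb, the blind forecast of 27.0 kcal/mol for the barrier in electronic energy above the reactant at its lowest located minimum at ωB97M-V/def2-TZVP//B3LYP-D3(BJ)/def2-SVP in the gas phase lies 4.4 kcal/mol under the calculated value.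

Zero-point energy comes next, and the climb stands at a barrier of 29.8 kcal/mol in electronic energy with zero-point energy above the reactant at its lowest located minimum at ωB97M-V/def2-TZVP//B3LYP-D3(BJ)/def2-SVP in the gas phase. Enthalpy gives a barrier of 29.4 kcal/mol in enthalpy above the reactant at its lowest located minimum at ωB97M-V/def2-TZVP//B3LYP-D3(BJ)/def2-SVP in the gas phase. Going from electronic energy to enthalpy at B3LYP-D3(BJ)/def2-SVP in the gas phase lowers the barrier, counted from the reactant at its lowest located minimum, by 2.0 kcal/mol. Free energy brings a barrier of 31.9 kcal/mol in free energy (harmonic, 1 atm) above the reactant at its lowest located minimum at ωB97M-V/def2-TZVP//B3LYP-D3(BJ)/def2-SVP in the gas phase. Going from electronic energy to free energy (harmonic, 1 atm) at B3LYP-D3(BJ)/def2-SVP in the gas phase moves the barrier, counted from the reactant at its lowest located minimum, by 0.5 kcal/mol: the two values count as about the same.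

The treatment of low modes after Grimme gives each vibration an entropy between that of a harmonic oscillator and that of a free rotor, closer to the rotor the softer the vibration, while zero-point energy and enthalpy stay harmonic. With that treatment the value is a barrier of 30.9 kcal/mol in free energy (low modes after Grimme, 1 atm) above the reactant at its lowest located minimum at ωB97M-V/def2-TZVP//B3LYP-D3(BJ)/def2-SVP in the gas phase. The final change of kind is the standard state, where the harmonic treatment gives a barrier of 31.9 kcal/mol in free energy (harmonic, 1 M) above the reactant at its lowest located minimum at ωB97M-V/def2-TZVP//B3LYP-D3(BJ)/def2-SVP in the gas phase. The low-mode treatment at that standard state gives a barrier of 30.9 kcal/mol in free energy (low modes after Grimme, 1 M) above the reactant at its lowest located minimum at ωB97M-V/def2-TZVP//B3LYP-D3(BJ)/def2-SVP in the gas phase.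

The path ends with a -10.8 kcal/mol reaction energy in electronic energy between the minima at the two ends of the path at ωB97M-V/def2-TZVP//B3LYP-D3(BJ)/def2-SVP in the gas phase. It also shows a -6.8 kcal/mol reaction energy in electronic energy between the minima at the two ends of the path at B3LYP-D3(BJ)/def2-SVP in the gas phase. The step carries a -14.0 kcal/mol reaction energy in electronic energy between the reactant and the product, each at its lowest located minimum at ωB97M-V/def2-TZVP//B3LYP-D3(BJ)/def2-SVP in the gas phase. The blind forecast of -13.0 kcal/mol for the reaction energy in electronic energy between the reactant and the product, each at its lowest located minimum at ωB97M-V/def2-TZVP//B3LYP-D3(BJ)/def2-SVP in the gas phase lies 1.0 kcal/mol over the calculated value and counts as a hit.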